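`C=C/[CH:9]=[N+:3](/C)[O-:5].C/[CH:6]=[CH:8]/C(F)(F)F>>C=C[C@H:9]1[N:3](C)[O:5][C@H:6](C)[C@H:8]1C(F)(F)F`

`C=C/[CH:9]=[N+:3](/C)[O-:5].CO/[CH:8]=[CH:6]/C>>C=C[C@@H:9]1[N:3](C)[O:5][C@@H:6](C)[C@@H:8]1OC`

Taken from left to right as drawn, each of the two reactions is a 1,3-dipolar cycloaddition of a nitrone to an alkene. The trifluoromethyl member and the methoxy member start from the same nitrone, in which C9 carries a vinyl group and is doubly bonded to N3, and N3 carries a methyl group and O5, with a formal positive charge on N3 and a formal negative charge on O5. Its partner on the left-hand side of each reaction is an open-chain alkene with a double bond between C6 and C8, and C6 carries a methyl group. The right-hand side of each reaction is one molecule, with a five-membered ring of C9, N3, O5, C6 and C8. Two bonds are new in it: C9-C8 forms and O5-C6 forms. C9-N3 drops to a single bond, C8-C6 drops to a single bond, and the formal charges on N3 and O5 are gone. The one group that is changed stands on C8. In the trifluoromethyl member, C8 bears a trifluoromethyl group, bonded through its carbon; in the methoxy member, C8 bears a methoxy group, bonded through its oxygen. On both sides of each reaction the group sits directly on C8, an atom whose bonds change: on the left-hand side on a carbon of the double bond, on the right-hand side on the ring carbon between C9 and C6.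

Lower means more negative or less positive, and a lower member is named only where the two differ by more than 1.0 kcal/mol; gas phase and electronic energy are common to the four reaction energies; a reaction energy is, for both members, the difference between the separate, relaxed molecules of the two sides, left-hand side subtracted from right-hand side; the structures of reactants and products were optimised once, at B3LYP-D3(BJ)/def2-SVP, and both levels use them. For the reaction energy at B3LYP-D3(BJ)/def2-SVP the calculation returns -24.1 kcal/mol for the trifluoromethyl member and -19.1 kcal/mol for the methoxy member; the two differ by 5.0 kcal/mol, with the trifluoromethyl member the lower. Taken at B3LYP-D3(BJ)/def2-TZVP, the reaction energy is -15.5 kcal/mol in the trifluoromethyl member's case and -12.4 kcal/mol in the methoxy member's; the difference comes to 3.1 kcal/mol, and the lower value belongs to the trifluoromethyl member. On paper, the methoxy member's reaction forwards and the trifluoromethyl member's backwards add up to an exchange, whose energy is the methoxy member's reaction energy less the trifluoromethyl member's. The step from B3LYP-D3(BJ)/def2-SVP to B3LYP-D3(BJ)/def2-TZVP changes the reaction energy of the trifluoromethyl member by +8.6 kcal/mol and that of the methoxy member by +6.7 kcal/mol; the difference was +5.0 kcal/mol and becomes +3.1 kcal/mol: a change of 1.9 kcal/mol. In this class, where 542 pairs of 654 reactions are counted, the median shift of a reaction energy is 7.4 kcal/mol in size, the median change of a difference 0.6 kcal/mol; eight in ten differences change by 1.2 kcal/mol or less; a lower member is named at B3LYP-D3(BJ)/def2-SVP in 389 pairs; at B3LYP-D3(BJ)/def2-TZVP that member stays lower in 358, gives way in none, and the call is too close in 31; the pairs counted for the class include this pair. If a further pair from the class is to be judged, no correction is applied: the difference at B3LYP-D3(BJ)/def2-SVP is taken over at B3LYP-D3(BJ)/def2-TZVP, and eight times out of ten that misses by 1.2 kcal/mol or less; the lower member stays the lower in 358 of 389 pairs that can be ranked; a difference changes by 0.6 kcal/mol in the median, a reaction energy on its own shifts by 7.4 kcal/mol: at least twice as much; the counts compare one setting with the other and give no verdict on either level. The rule, applied to this pair, misses by 1.9 kcal/mol, outside the 1.2 kcal/mol allowed; the trifluoromethyl member stays the lower member, at B3LYP-D3(BJ)/def2-SVP and at B3LYP-D3(BJ)/def2-TZVP.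

How often such an estimate holds was counted on some computed cases of the class; for further cases it may hold less often.

The reaction energies are better taken from ωB97M-V/def2-TZVP, which on the same geometries gives -29.8 kcal/mol for the trifluoromethyl member and -26.2 kcal/mol for the methoxy member.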